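What could the forecaster see, and what was hidden from it? It saw the two drawn molecules, the product and the list of bonds that change; it saw no energy, no length and no bond order. To fix names, partner A is `[CH2-:9]/[N+:6](C)=[CH:7]\C#N`, which bears N6, C7 and C9, and partner B is `[CH:1]#[C:4]Br`, which bears C1 and C4. The whole change, with its labels, is `C/[N+:6]([CH2-:9])=[CH:7]/C#N.Br[C:4]#[CH:1]>>C[N:6]1[CH2:9][C:4](Br)=[CH:1][C@H:7]1C#N`. As drawn, C9 is a methylene end with a formal negative charge, N6 bears the formal positive charge and a methyl group, and C7 carries the cyano group. In partner B the bromine sits on C4 and a hydrogen on C1. C7-C1 forms and C9-C4 forms, so a ring closes. The product is a five-membered ring with one nitrogen in it.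

The forecaster reasoned that the two ends of partner A would differ. It thought that the unsubstituted methylene end should be the stronger nucleophile, while the cyano group would pull density away from the other end. On the alkyne the forecaster judged that the bromine would make its own carbon the readier to take up density. From this it expected the contact between the methylene end and the bromine-bearing carbon to be the shorter of the two at the saddle point, and it expected the other contact to be the longer. The forecaster assumed that a reactive dipole and a strongly energy-releasing ring closure should place the saddle point early, with both new contacts still long. For the height of the climb the forecaster argued that the cyano group would damp the dipole and that the alkyne would be only weakly activated, so that the barrier should be low but present.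

What has to be known before anything else? That the stationary point is a true saddle point: the optimised structure has a single imaginary frequency of 325i cm-1. How far apart are the reacting carbons there? The geometry shows C9-C4 at 2.38 Å at the transition state. On that distance, the forecast of 2.20 Å for C9-C4 is 0.18 Å shorter than the calculated value. The other contact comes out as C7-C1 at 2.61 Å. The forecast of 2.45 Å for C7-C1 is 0.16 Å shorter than the calculated value.

Distances alone do not say how much bonding there is, and a convention is needed: by bond order is meant the Wiberg bond order in the IAO basis, by charge the IAO charge, at B3LYP-D3(BJ)/def2-SVP. With it, the bond order of C7-C1 at the transition state, 0.17, is smaller than that of C9-C4, 0.23. What of the bonds that are already there? The alkyne keeps a C1-C4 bond order of 2.62 at the transition state, and partner A has a C9-N6 bond order of 1.41. How much of the whole change is that? In the calculation, the two forming bonds have made 20% of their change in bond order on average. As to where the saddle point lies on the path, the blind forecast that the transition state would be early holds: the saddle point is early.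

Does charge pass between the molecules? At that point partner A has given up 0.12 e of charge at the transition state. Which pair of frontier orbitals lies closer? Here the gap from the HOMO of partner A to the LUMO of partner B at B3LYP-D3(BJ)/def2-SVP, 5.3 eV, is smaller than the gap from the HOMO of partner B to the LUMO of partner A at B3LYP-D3(BJ)/def2-SVP, 6.0 eV.

The energies remain, and they need their own convention: energies are given in electronic energy at ωB97X-D/def2-TZVP//B3LYP-D3(BJ)/def2-SVP in the gas phase, unless something else is named, and a barrier is counted from the complex of the two partners. How much energy separates the two ends? The ring closure has a reaction energy of -75.9 kcal/mol in electronic energy between the minima at the two ends of the path at ωB97X-D/def2-TZVP//B3LYP-D3(BJ)/def2-SVP in the gas phase. How high is the climb? The computed path has a barrier of 9.4 kcal/mol in electronic energy above the complex of the two partners at ωB97X-D/def2-TZVP//B3LYP-D3(BJ)/def2-SVP in the gas phase. For the height, the blind forecast of 12.0 kcal/mol for the barrier in electronic energy above the complex of the two partners at ωB97X-D/def2-TZVP//B3LYP-D3(BJ)/def2-SVP in the gas phase lies 2.6 kcal/mol over the calculated value.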